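In `C[C:8](C)=[C:7](N)[C:1](=[O:3])[NH:5]C>>C[C:8](C)([C:7](N)=[C:1]=[O:3])[NH:5]C`, the groups at the reacting atoms can be read straight off the drawing. N5 carries a methyl group and a hydrogen. C1 is a carbonyl carbon, double-bonded to O3 and single-bonded to N5 and C7. C7 carries an amino group and stands in a double bond to C8, and C8 carries two methyl groups.

A class means here the same pattern of bonds that form, break or change their order, between the same elements; its members are steps of two public data sets, computed anew.

What is the reactant? It is a secondary amide: the amide nitrogen N5 is bonded to the carbonyl carbon C1, and on the other side of C1 stands an alkene. The alkene carbon C7 bears the amino group, the alkene carbon C8 bears the two methyl groups, and neither of them carries a hydrogen.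

Which bonds change? N5-C8 forms and N5-C1 breaks: N5 passes from the carbonyl carbon to the other end of the double bond, keeping its methyl group and its hydrogen. C7-C8 drops to a single bond. C1-C7 rises to a double bond. C1-O3 is drawn double on both sides.

Which atoms make up the ring at the saddle point? There N5, C1, C7 and C8 form a ring of four atoms, and C1-O3 lies outside it.

Does any atom enter or leave? None does: reactant and product are isomers, and no hydrogen changes its place.

What is new in `C[NH:5][C:8](C)(C)[C:7](N)=[C:1]=[O:3]`? It is a ketene, with C1 standing between C7 and O3, and C8 now bears a methylamino group beside its two methyl groups.

Gas phase, electronic energies, barriers from the minimum at the reactant end of the path; the geometries come from B3LYP-D3(BJ)/def2-SVP.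

This step's barrier reads 57.5 kcal/mol at B3LYP/def2-SVP and 57.2 kcal/mol at B3LYP-D3(BJ)/def2-SVP, a move by -0.3 kcal/mol.

The class's own record, 181 steps computed alike: a median move of -0.4 kcal/mol, eight of ten from -1.1 kcal/mol to +0.1 kcal/mol: this step lies inside that span.

Between B3LYP/def2-SVP and B3LYP-D3(BJ)/def2-SVP the class's median move is small, -0.4 kcal/mol: on a next step of this class computed alike it is the allowance that counts: 0.7 kcal/mol around the barrier at B3LYP/def2-SVP with the median added, as in eight of ten or more of these steps.

This step's own sum, 57.1 kcal/mol, misses its barrier at B3LYP-D3(BJ)/def2-SVP by 0.1 kcal/mol: within the allowance; with nothing added the two barriers lie 0.3 kcal/mol apart; this step is itself among the 181 steps counted.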